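`O=C(C(F)(F)F)[C@@H:9]1[CH2:8][C@@H:11]2[CH:2]=[CH:10][C@H:3]1[CH:7]=[CH:5]2>>O=C(C(F)(F)F)[CH:9]=[CH2:8].[cH:11]1[cH:2][cH:10][cH:3][cH:7][cH:5]1`

`Cl[C@H:9]1[CH2:8][C@H:11]2[CH:2]=[CH:10][C@@H:3]1[CH:7]=[CH:5]2>>Cl[CH:9]=[CH2:8].[cH:11]1[cH:2][cH:10][cH:3][cH:7][cH:5]1`

Taken from left to right as drawn, the one reaction is a retro-Diels-Alder loss of an alkene from a bicyclooctadiene to an arene and so is the other.

The single change between the two structures stands on C9: the trifluoroacetyl member carries a trifluoroacetyl group there, the chloro member a chlorine atom. The left-hand side of each reaction holds one molecule, a bicyclooctadiene with C11 and C3 as bridgeheads, linked through C8 and C9, through C2 and C10, and through C5 and C7. The right-hand side holds two molecules: benzene and an alkene, which is a vinyl ketone in the trifluoroacetyl member and vinyl chloride in the chloro member. In both members, C11-C8 and C3-C9 break, and C9-C8 rises to a double bond. C11, C2, C10, C3, C7 and C5 make up the benzene ring: C11-C2, C11-C5, C10-C3 and C3-C7 gain double-bond character, while C2-C10 and C7-C5, drawn double on the left-hand side, stand as ring bonds of benzene on the right-hand side. The changed group sits directly on an atom whose bonds change, on both sides: on the left-hand side C9 is an end of C3-C9, and on the right-hand side an end of the double bond C9-C8. The atom bonded to C9 is the carbonyl carbon of the group in the trifluoroacetyl member and the chlorine atom in the chloro member.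

Neither the kind of energy nor the medium changes: each number is an electronic reaction energy in the gas phase; reaction energies are ranked with their signs, the more negative being the lower, and not ranked at 1.0 kcal/mol or less apart; both reaction energies are defined alike: the difference between the separate, relaxed molecules of the two sides, with the left-hand side subtracted; at neither level is a structure relaxed again: reactants and products stand as optimised at B3LYP-D3(BJ)/def2-SVP.

For the reaction energy at B3LYP-D3(BJ)/def2-SVP the calculation returns -5.1 kcal/mol for the trifluoroacetyl member and -3.6 kcal/mol for the chloro member: the trifluoroacetyl member is lower in reaction energy by 1.5 kcal/mol.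

The trifluoroacetyl member's reaction energy at B3LYP-D3(BJ)/def2-TZVP amounts to -12.2 kcal/mol, the chloro member's to -9.4 kcal/mol, so that the trifluoroacetyl member lies 2.8 kcal/mol lower.

The chloro member's reaction energy less the trifluoroacetyl member's equals the energy of an exchange on paper, in which the chloro member's reaction runs forwards and the trifluoroacetyl member's backwards.

On going from B3LYP-D3(BJ)/def2-SVP to B3LYP-D3(BJ)/def2-TZVP the reaction energy of the trifluoroacetyl member shifts by -7.1 kcal/mol, the one of the chloro member by -5.8 kcal/mol; that takes the difference from +1.5 kcal/mol to +2.8 kcal/mol: a change of 1.3 kcal/mol.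

For 86 pairs from 83 reactions of the class, the median sizes are 6.2 kcal/mol for the shift of a reaction energy and 0.3 kcal/mol for the change of a difference; in eight pairs out of ten the change stays at 1.0 kcal/mol or less; of 40 pairs with a lower member at B3LYP-D3(BJ)/def2-SVP, that member is still the lower at B3LYP-D3(BJ)/def2-TZVP in 31, the other one in none, and the call is too close in 9; this pair was itself counted.

If the pair is a new one of this class, the difference at B3LYP-D3(BJ)/def2-SVP serves as the estimate at B3LYP-D3(BJ)/def2-TZVP, to within 1.0 kcal/mol eight times out of ten; the ranking is kept in 31 of 40 ranked pairs; one reaction energy alone shifts by 6.2 kcal/mol in the median, at least double the 0.3 kcal/mol of a difference; the accuracy of either level is not what these counts test.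

This pair's own difference changes by 1.3 kcal/mol between the two settings, outside the rule's 1.0 kcal/mol; the ranking is the same both times: the trifluoroacetyl member lies lower at B3LYP-D3(BJ)/def2-SVP and at B3LYP-D3(BJ)/def2-TZVP.

How often such an estimate holds was counted on some computed cases of the class; for further cases it may hold less often.

With the geometries unchanged, a better level, ωB97M-V/def2-TZVP, gives reaction energies of -0.7 kcal/mol for the trifluoroacetyl member and +0.9 kcal/mol for the chloro member.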